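What changes, atom by atom, when this amine oxide rearranges?

Start with the groups on the reacting atoms, all in plain view in `C[N@+:7](c1ccc([N+](=O)[O-])cc1)([CH2:8][C:2]#[CH:6])[O-:1]>>C[N:7](c1ccc([N+](=O)[O-])cc1)[O:1][CH:6]=[C:2]=[CH2:8]`. On the left, N7 bears four groups: a methyl group, a benzene ring with a nitro group para to N7, the oxygen O1 and the methylene carbon C8.

The step drawn here, read from left to right, is a [2,3] shift of propargylamine N-oxides to O-allenyl hydroxylamines.

Take the reactant, `[CH:6]#[C:2][CH2:8][N@@+:7](C)([O-:1])c1ccc([N+](=O)[O-])cc1`, as an amine oxide: N7 has a formal positive charge and O1 a formal negative charge. The four different groups on N7 make it a stereocentre, and the reactant is drawn with a defined configuration there. C8 has two hydrogens and links N7 to an alkyne. The inner carbon of that alkyne is C2, and its end carbon, C6, has one hydrogen. C6-C2 is drawn as a triple bond and C2-C8 as a single bond.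

Now the product, `[CH2:8]=[C:2]=[CH:6][O:1][N:7](C)c1ccc([N+](=O)[O-])cc1`, an allenyl hydroxylamine with no formal charge on N7 or O1. N7 there has three neighbours: the methyl carbon, the ring carbon and O1. O1 is bonded to C6, and the chain runs from C6 through C2 to C8, with C2 at the centre of the allene and C8 as its methylene end.

Compare the two sides bond by bond. C6-O1 is the new bond. C8-N7 breaks. C2-C8 rises to a double bond. C6-C2 is drawn as a double bond on the product side.

Reaction energies are differences between the reactant and the product, each at its lowest located minimum; the two levels differ in how the energy is computed, not in the structures: the geometries are those of B3LYP-D3(BJ)/def2-SVP; the energies are electronic, in the gas phase.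

For this step the calculation gives a reaction energy of -28.3 kcal/mol at B3LYP-D3(BJ)/def2-SVP and of -23.4 kcal/mol at B3LYP-D3(BJ)/def2-TZVP; the shift is +4.9 kcal/mol.

Over 36 counted steps of this class, the median shift is +4.8 kcal/mol and eight of ten fall between +4.1 kcal/mol and +6.2 kcal/mol; among those counted, this step lies inside that span.

Given a further step of the class, the class's rule gives that step's reaction energy at B3LYP-D3(BJ)/def2-TZVP as the one at B3LYP-D3(BJ)/def2-SVP plus 4.8 kcal/mol, allowing 1.4 kcal/mol (how far that span reaches from its median); such a margin covers the move from one level to the other and says nothing of the error left at the second.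

Worked on this step, -28.3 kcal/mol plus 4.8 kcal/mol makes -23.5 kcal/mol, against -23.4 kcal/mol at B3LYP-D3(BJ)/def2-TZVP, a gap of 0.1 kcal/mol, inside the margin; taken over unchanged, the value at B3LYP-D3(BJ)/def2-SVP would lie 4.9 kcal/mol from the one at B3LYP-D3(BJ)/def2-TZVP. B3LYP-D3(BJ)/def2-TZVP puts this step's reaction energy too low: on the same geometries ωB97M-V/def2-TZVP gives -20.1 kcal/mol.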